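Look with me at the groups in `C=[C:4]([C:3]#N)/[CH:1]=[N:5]/N>>C=[C:4]=[CH:1][N:5](N)[C:3]#N`: a cyano group sits on C4, joined through its carbon C3, and an amino group sits on N5. What is called its class here: steps of two public data sets, computed anew, whose bonds form, break and change in order between the same elements and in the same pattern as this one's.

What do you have on the left? A single open-chain molecule, with no ring as drawn. Start at C4, which carries three partners: a methylene group held by a double bond, the cyano group, and C1. What does C1 carry? One hydrogen, and a double bond to N5. And N5? Its partners are C1 and the amino group, and that amino group bears two hydrogens. Notice that the right-hand side holds the very same atoms, so this is one molecule rearranging, with no partner coming in and nothing going out.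

Which bonds have to change? Read them from the drawing. C4-C3 breaks. N5-C3 forms, and that is the new bond. C4-C1 rises to a double bond. C1-N5 drops to a single bond.

What stays as it was? The triple bond inside the cyano group is drawn on both sides, and so is the methylene double bond. The bond from N5 to the amino nitrogen stays too, and every hydrogen keeps its atom.

What is new in the product? N5 now bears three groups: C1, the amino group and the cyano group. C4 stands between two double bonds, one to the methylene carbon and one to C1. And what shape do the reacting atoms take on the way? At the saddle point, C1, C3, C4 and N5 form a ring of four atoms.

Geometries from B3LYP-D3(BJ)/def2-SVP; on them electronic energies in the gas phase, barriers from the minimum at the reactant end of the path. The barrier of this step: 79.9 kcal/mol at B3LYP/def2-SVP; 79.7 kcal/mol at B3LYP-D3(BJ)/def2-SVP; the move, -0.2 kcal/mol. Among the 282 steps of its class computed alike the median move is -0.1 kcal/mol; between -0.8 kcal/mol and +0.5 kcal/mol lie eight of ten: this step lies inside that span. Between B3LYP/def2-SVP and B3LYP-D3(BJ)/def2-SVP the class's median move is small, -0.1 kcal/mol: on a next step of this class computed alike it is the allowance that counts: 0.7 kcal/mol around the barrier at B3LYP/def2-SVP with the median added, as in eight of ten or more of these steps. This step's own sum, 79.8 kcal/mol, misses its barrier at B3LYP-D3(BJ)/def2-SVP by 0.1 kcal/mol: within the allowance; with nothing added the two barriers lie 0.2 kcal/mol apart; this step is one of the 282 steps counted.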